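What is drawn comes first: `c1cccc(-c2oc3ccc(cc3c2Br)Cn2c([c:5](nc2CCC)[Cl:7])C(NC)=O)c1NS(C(F)(F)F)(=O)=O.C1[NH:8]CCC1>>N(c1c(-c2oc3c(c2Br)cc(cc3)Cn2c(n[c:5](c2C(NC)=O)[NH+:8]2CCCC2)CCC)cccc1)S(C(F)(F)F)(=O)=O.[Cl-:7]`. The ring bearing the propyl group has five members, two of them nitrogen. In the substrate, C5 belongs to that ring and carries Cl7. One neighbour of C5 is a ring nitrogen, and the other is a ring carbon bearing the methylamide group. The attacking atom is N8 of the pyrrolidine, a secondary amine nitrogen with one hydrogen, held in a saturated ring. Between the two sides C5-N8 forms and C5-Cl7 breaks. In the product N8 keeps its hydrogen and carries a positive formal charge, and the chlorine stands apart as chloride.

The change drawn is an attack of a neutral amine at a heteroaryl carbon that bears chlorine.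

How high is the barrier of this step? A sceptic asks at once what that question means. Which kind of energy is being quoted, and from which zero is it taken? Both have to be settled before any height is worth writing down.

For the terms of the count, barriers start from the separate molecules, as gas-phase electronic energy, unless noted. Structures and energies were taken from a neural network potential, OrbMol v2.

On those terms the saddle point carries a barrier of 21.4 kcal/mol in electronic energy above the separated molecules. The path started from one initial conformer.

What happens to this height once vibrations and temperature enter? One term needs defining here. The treatment of low modes after Grimme gives each vibration an entropy between that of a harmonic oscillator and that of a free rotor, closer to the rotor the softer the vibration, while zero-point energy and enthalpy stay harmonic. The barrier counted from the separate molecules goes up by 15.3 kcal/mol as free energy (1 atm, 298 K, Grimme's treatment of low modes) takes the place of electronic energy. The saddle point now stands at a barrier of 36.7 kcal/mol in free energy above the separate molecules.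

The zero needs the same scrutiny. Does the count begin with the two molecules apart, or with the two held in contact in a minimum of their own? Counting from the complex of the two partners instead of the separated molecules puts 9.7 kcal/mol on the electronic barrier. The saddle point carries a barrier of 31.1 kcal/mol in electronic energy above the two partners' complex. In the other kind of energy it carries a barrier of 32.5 kcal/mol in free energy above the two partners' complex.

What remains to be known is where the step goes. This reaction has a -19.4 kcal/mol reaction energy in electronic energy between the path's two minima, with the products together as an ion pair (from the complex, not from the separate molecules). The potential stands in for ωB97M-V with def2-TZVPD. The energy of the saddle point was lowered by three tenths of a kcal/mol, to match DFT on like steps.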